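Begin at the reactant end of the path, before any bond has started to change. The reaction as drawn is `O=[c:1]1[o:5][n:2][c:8](-[c:4]2cccc(-c3cccc(F)c3)c2)[o:3]1>>O=[C:1]=[O:5].Fc1cccc(-c2ccc[c:4]([N:2]=[C:8]=[O:3])c2)c1`. What do you have on the left? One molecule, `O=[c:1]1[o:5][n:2][c:8](-[c:4]2cccc(-c3cccc(F)c3)c2)[o:3]1`: a five-membered ring of C1, O5, N2, C8 and O3, with a carbonyl oxygen outside the ring on C1. On the right stand two molecules, `O=C=O` and `O=C=Nc1cccc(-c2cccc(F)c2)c1`. As drawn, from left to right, this step is a loss of carbon dioxide from a dioxazolone to an isocyanate (the Lossen type).

Now walk round the ring with me. C1 is the carbonyl carbon, and it is bonded to both ring oxygens, O5 and O3. O5 is bonded to N2, and O3 is bonded to C8. N2 and C8 share the carbon-nitrogen double bond of the ring.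

What sits on the reacting atoms? N2 carries no substituent: its only neighbours are O5 and C8. C8 carries a benzene ring, attached through C4. The two ring carbons next to C4 each carry a hydrogen. One position further round, on a carbon meta to C4, sits a second benzene ring. That second ring carries a fluorine, meta to the link between the two rings.

What has to change to get from left to right? One bond forms: C4-N2 is the new bond. Three bonds break: C4-C8 breaks, N2-O5 breaks and C1-O3 breaks. C8-O3 rises to a double bond, and O5-C1 rises to a double bond.

Where does each atom end up? C4 changes its partner: on the left it is bonded to C8, on the right to N2, so the benzene ring has moved from carbon to nitrogen. C1 leaves with O5 and the carbonyl oxygen as carbon dioxide, and it now has a double bond to each of its two oxygens. N2, C8 and O3 remain as a chain of three atoms on C4, with double bonds on both sides of C8. The second benzene ring and its fluorine pass through the step unchanged as drawn.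

How far a bond has come means the share that it has made of its change in Wiberg bond order between the path's two ends; energies are electronic, at B3LYP-D3(BJ)/def2-SVP, in the gas phase, counted from the minimum at the reactant end of the path. The step has a barrier of 42.3 kcal/mol and a reaction energy of -45.8 kcal/mol. At the saddle point C4-N2 measures 2.14 Å (bond order 0.17), C4-C8 measures 1.53 Å (bond order 0.84), N2-O5 measures 1.94 Å (bond order 0.35) and C1-O3 measures 2.10 Å (bond order 0.21). 45%: so far, on the mean, the four forming and breaking bonds have come at the saddle point; over 65 steps of the class, computed alike, the median is 45%, and the middle eight tenths run from 44% to 46%: this step lies at that median. Of these steps the half with a reaction energy of -46.0 kcal/mol or under has its saddle points at a median of 45%, the other half at 46%: within a point of each other: in this class the two halves do not part; this step is of the less downhill half. Its class beside two others computed alike, in the order of their median reaction energies; each gives that median and the median of how far the bonds have come at the saddle points: this step's own class, 65 steps: -46.0 kcal/mol, 45%; 37 steps of the kind a transfer of two hydrogens from formic acid to an imine, drawn as one step: -17.3 kcal/mol, 50%; 45 steps of the kind a loss of dihydrogen from a cyclohexa-1,4-diene to an arene: -3.4 kcal/mol, 47%. A next step of this step's class has one point to allow for around the class's median: eight of ten or more of its steps keep within that.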